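`Fc1ccccc1[C:2]([CH:7]=[C:3]=[O:6])=[O:9].CO[C:4]#[CH:5]`

Take nothing on trust here, the drawing included. Two bonds have to be made, O9-C4 and C3-C5, in `Fc1ccccc1[C:2]([CH:7]=[C:3]=[O:6])=[O:9].CO[C:4]#[CH:5]>>CO[c:4]1[o:9][c:2](-c2ccccc2F)[cH:7][c:3](=[O:6])[cH:5]1`. No bond in this drawing breaks outright. Check the left side atom by atom. C2 carries the fluorophenyl ring and is double-bonded to O9. C2 is joined to C7, which holds a hydrogen, and C3 is double-bonded to both C7 and O6. In the partner, C4 carries the methoxy group and is triple-bonded to C5, which holds a hydrogen. So O9 has to find the methoxy end of the alkyne, and C3 the end with the hydrogen.

Now check the right side. O9, C2, C7, C3, C5 and C4 make a ring of six atoms. O6 stays on C3 as a carbonyl oxygen, the methoxy group stays on C4 next to O9, and the fluorophenyl ring stays on C2. As drawn, O9-C2 drops to a single bond, C2-C7 rises to a double bond, and C7-C3 drops to a single bond. The triple bond C4-C5 stands as a double bond in the ring. As drawn, from left to right, this step is a [4+2] cycloaddition of an alpha-oxoketene with an alkyne to a 4H-pyran-4-one.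

The drawing can take us no further, and numbers need their terms. Energies are given in electronic energy at B3LYP-D3(BJ)/def2-SVP in the gas phase, unless something else is named, and a barrier is counted from the complex of the two partners. The bond orders are of Wiberg's kind, in the IAO basis. How far is O9 from C4, and C3 from C5? 1% into the stretch of the path in which the bonds change, the electronic energy at B3LYP-D3(BJ)/def2-SVP in the gas phase stands at 8.0 kcal/mol above the complex of the two partners; O9-C4 is 2.70 Å long (bond order 0.01), C3-C5 is 2.45 Å long (0.10). Where on this stretch does the transition state lie? The transition state lies at 19% of the stretch of the path in which the bonds change. How high is it? The climb comes out as a 10.2 kcal/mol barrier in electronic energy above the complex of the two partners at B3LYP-D3(BJ)/def2-SVP in the gas phase. Beside it stands a 15.1 kcal/mol barrier in electronic energy above the complex of the two partners at ωB97M-V/def2-TZVP//B3LYP-D3(BJ)/def2-SVP in the gas phase. How far have the bond changes come at that saddle point? Judged by how far the bond changes have come at the transition state, 16% on average (under 40% early, over 60% late), the transition state is early; the per cent of the stretch says where it lies on the way, which is another measure. Which has come further there, O9-C4 or C3-C5? At the transition state, C3-C5 is further along than O9-C4. The path runs in one stage. Do O9-C4 and C3-C5 change together, or one after the other? Along the path O9-C4 lags behind C3-C5. At which points of the stretch does each bond pass the midpoint of its change? C3-C5 reaches half of its change at 31% of the stretch of the path in which the bonds change; O9-C4 reaches half of its change at 71% of that stretch. Look once more at O9 and C4, and at C3 and C5: what do their distances read close to the end of the stretch? 97% into the stretch of the path in which the bonds change, the electronic energy at B3LYP-D3(BJ)/def2-SVP in the gas phase stands at 44.8 kcal/mol below the complex of the two partners; O9-C4 is 1.48 Å long (bond order 0.95), C3-C5 is 1.47 Å long (1.06). Even so, at 97% of that stretch the path is not yet at its end: the energy there lies 22.0 kcal/mol above the minimum at the product end of the path. The calculation gives a reaction energy in electronic energy between the minima at the two ends of the path at B3LYP-D3(BJ)/def2-SVP in the gas phase that comes to -66.8 kcal/mol.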